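As a bench chemist, I start with what sits on the reacting atoms. The cyclobutyl member is drawn `C[N-:1][N+:8]#[C:7]C(F)(F)F.C1CC([CH:9]=[CH2:3])C1>>C[N:1]1[N:8]=[C:7](C(F)(F)F)[C@H:9](C2CCC2)[CH2:3]1`, and the dimethylcarbamoyl member is drawn `C[N-:1][N+:8]#[C:7]C(F)(F)F.CN(C)C(=O)[CH:9]=[CH2:3]>>CN(C)C(=O)[C@@H:9]1[C:7](C(F)(F)F)=[N:8][N:1](C)[CH2:3]1`. The nitrogen reactant is the same in both, `C[N-:1][N+:8]#[C:7]C(F)(F)F`: N1 carries a methyl group, N8 stands between N1 and C7, and C7 carries the trifluoromethyl group. On the alkene side, C3 is a bare methylene end in both members. Two bonds form, C7-C9 and N1-C3, and the product has a new ring made of N1, N8, C7, C9 and C3. The one change stands on C9, an atom that gains a bond: a cyclobutyl ring in one alkene, a dimethylcarbamoyl group in the other.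

From the structures one would expect the cyclobutyl ring to bring the alkene no orbital benefit. The forecaster reasoned that the conjugating carbonyl group would lower the alkene's empty orbital and polarize it. The forecaster expected the electron-withdrawing amide to give the lower barrier, and it also guessed the width of the gap. Unless something else is named, an energy here is an electronic energy at ωB97M-V/def2-TZVP on geometries from B3LYP-D3(BJ)/def2-SVP in the gas phase and a barrier is counted from the separated molecules. The order of the two barriers: the blind forecast that the dimethylcarbamoyl member would have the lower barrier holds: the barrier in electronic energy above the separated molecules at ωB97M-V/def2-TZVP//B3LYP-D3(BJ)/def2-SVP in the gas phase for the cyclobutyl member, 7.7 kcal/mol, is higher than that for the dimethylcarbamoyl member, 3.1 kcal/mol. The blind forecast of 3.0 kcal/mol for the gap by which the dimethylcarbamoyl member would lie below the other, both barriers taken in electronic energy above the separated molecules at ωB97M-V/def2-TZVP//B3LYP-D3(BJ)/def2-SVP in the gas phase, came out 1.6 kcal/mol too small, which counts as a hit.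

With the two members set side by side, the barrier in electronic energy above the separated molecules at ωB97M-V/def2-TZVP//B3LYP-D3(BJ)/def2-SVP in the gas phase of the cyclobutyl member lies 4.6 kcal/mol above that of the dimethylcarbamoyl member. A second pair of numbers comes from the geometry calculations themselves: the barrier in electronic energy above the separated molecules at B3LYP-D3(BJ)/def2-SVP in the gas phase for the dimethylcarbamoyl member, -2.7 kcal/mol, is lower than that for the cyclobutyl member, 1.9 kcal/mol. Where does each step end? The reaction energy in electronic energy between the separate, relaxed molecules of the two sides at ωB97M-V/def2-TZVP//B3LYP-D3(BJ)/def2-SVP in the gas phase for the dimethylcarbamoyl member, -74.6 kcal/mol, and that for the cyclobutyl member, -74.7 kcal/mol, are about the same.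

Now the transition states. The dimethylcarbamoyl member comes to its transition state s-cis, with the oxygen of the carbonyl group on C9 on the same side of its bond to C9 as the double bond C9-C3. The bond orders are of Wiberg's kind, in the IAO basis, at B3LYP-D3(BJ)/def2-SVP. The transition state is early in both members, and the two members are about the same in the share of its change in bond order that C7-C9 has made and the share of its change in bond order that N1-C3 has made, all at the transition state. At the transition state of the dimethylcarbamoyl member, N1-C3 and C7-C9 are about equally far along.

The changed group stands on C9. The next bond to ask about is C7-C9. C7-C9 at the transition state of the cyclobutyl member, 2.36 Å, is shorter than that bond at the transition state of the dimethylcarbamoyl member, 2.41 Å. The other new bond, N1-C3, closes onto the methylene end. N1-C3 at the transition state of the dimethylcarbamoyl member, 2.32 Å, is shorter than that bond at the transition state of the cyclobutyl member, 2.45 Å.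

And the barrier beside the N1-C3 distance at the transition state?

In this pair the lower barrier in electronic energy above the separated molecules at ωB97M-V/def2-TZVP//B3LYP-D3(BJ)/def2-SVP in the gas phase goes with the shorter N1-C3 distance at the transition state.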